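In the reaction as drawn, `Fc1cccc([C@@H:4]2[CH2:10][C@@H:11]3[CH:1]=[CH:7][C@H:3]2[CH:2]=[CH:6]3)c1>>Fc1cccc([CH:4]=[CH2:10])c1.[cH:11]1[cH:1][cH:7][cH:3][cH:2][cH:6]1`, a meta-fluorophenyl group stands on C4 of the reactant, C4 also carries one hydrogen, and its neighbour C10 is a methylene carbon. The step drawn here, read from left to right, is a retro-Diels-Alder loss of an alkene from a bicyclooctadiene to an arene. The reactant `Fc1cccc([C@@H:4]2[CH2:10][C@H:11]3[CH:6]=[CH:2][C@@H:3]2[CH:7]=[CH:1]3)c1` has a bicyclic skeleton of eight carbons. Its bridgehead carbons, C3 and C11, each bear one hydrogen and are joined by three bridges of two carbons: C1-C7 and C2-C6, both drawn as double bonds, and the saturated bridge C4-C10. C3, C4 and C11 are the stereocentres of the drawing. The product side holds two separate molecules: the fluorostyrene `[CH2:10]=[CH:4]c1cccc(F)c1`, with the fluorine meta to the vinyl group, and benzene, `[cH:11]1[cH:1][cH:7][cH:3][cH:2][cH:6]1`. Two bonds break, C11-C10 and C3-C4, and these are the bonds that tie the saturated bridge to the bridgeheads. No sigma bond forms between atoms that were unconnected in the reactant. C4-C10 rises to a double bond and becomes the vinyl group of the fluorostyrene, with C10 as its methylene end. C11, C1, C7, C3, C2 and C6 make up the benzene ring. The ring bonds C11-C1, C11-C6, C7-C3 and C3-C2 are drawn single in the reactant, and in benzene all the ring bonds are drawn alike, C1-C7 and C2-C6 among them. Both reaction energies are taken between the separate, relaxed molecules of the two sides, the reactant side's energy being taken off the product side's; in this class one molecule becomes two; everything here is at B3LYP-D3(BJ)/def2-SVP in the gas phase, the geometries and harmonic frequencies too; 298.15 K, every species an ideal gas at 1 atm. The correction of this step is -16.0 kcal/mol: its reaction energy is -8.6 kcal/mol in electronic energy and -24.6 kcal/mol in free energy. One molecule ends as two, so vibration has turned into free motion: the entropy term alone comes to -13.6 kcal/mol; the remaining -2.4 kcal/mol of the correction comes from zero-point energy and thermal enthalpy. Class aside, over 8,144 computed steps in which one molecule becomes two, none larger than 24 non-hydrogen atoms, the median of the corrections is -15.1 kcal/mol and four in five fall between -17.1 kcal/mol and -13.3 kcal/mol; a step of an unknown class can go by this: take 15.1 kcal/mol off its electronic reaction energy, give or take 2.0 kcal/mol. That margin comes from the steps counted, most of which lose a small molecule, and does not hold for every class: many steps that split a molecule take off about 18 kcal/mol. Among 149 counted steps of this class the median correction is -16.5 kcal/mol; -17.0 kcal/mol to -15.8 kcal/mol holds four in five; this step lies inside that range. The class's rule gives a further step's reaction energy in free energy as its electronic reaction energy less 16.5 kcal/mol, give or take 0.7 kcal/mol, as far as that range reaches from the median; it is the correction's spread that the margin measures: how accurate the reaction energy is at this level is another matter. For this step the coarser estimate is -23.7 kcal/mol, the computed value -24.6 kcal/mol: 0.9 kcal/mol away, inside the coarser rule's margin of 2.0 kcal/mol. By the class's median, -8.6 kcal/mol less 16.5 kcal/mol, the estimate for this step is -25.1 kcal/mol: a gap of 0.5 kcal/mol to the computed -24.6 kcal/mol, inside the class's margin of 0.7 kcal/mol; on this step the class's rule is the closer of the two.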